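I start with what the forecaster could see. It saw the structures, the bonds that change, the level and the medium. It saw no number from the calculation. So I put the step down as drawn: `[CH:6]#[N+:4][NH-:1].C[C:5](C)=[CH:7]C1CCC1>>C[C:5]1(C)[NH:1][N:4]=[CH:6][C@@H:7]1C1CCC1`.

As drawn, from left to right, this step is a 1,3-dipolar cycloaddition of a nitrile imine to an alkene.

Partner A is `[CH:6]#[N+:4][NH-:1]`, which bears N1, N4 and C6, and partner B is `C[C:5](C)=[CH:7]C1CCC1`, which bears C5 and C7.

I read the structures before anything else. Partner A is a chain of three heavy atoms. C6 stands at one end and carries one hydrogen. N4 stands in the middle with a formal plus charge. N1 stands at the other end with a formal minus charge and one hydrogen. Partner B is an alkene. C5 carries two methyl groups. C7 carries one hydrogen and the cyclobutyl group, a four-membered ring. Two bonds form: C6-C7 and N1-C5. C7-C5 drops to a single bond. C6-N4 is drawn triple on the left and double on the right. The product has a five-membered ring made of C5, N1, N4, C6 and C7. That much I can commit to from the drawing alone.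

Now the forecaster's line of thought, in its order. The forecaster reasoned that C6 would be the more nucleophilic end of the dipole. It reasoned that C6 would attack C7, the less substituted alkene carbon. N1 would then close onto C5. The forecaster thought the two methyl groups would help positive character at C5 and also impede the approach of N1. The saddle point should therefore have C6-C7 well advanced, while N1-C5 should lag considerably. The forecaster expected a strongly exothermic step, since two pi bonds would be traded for two sigma bonds and a ring. That should put the saddle point early on the path. The forecaster argued that the electron-rich alkene would help the electronic match, and that the methyl groups on C5 would push the barrier up a little.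

Time to test this, piece by piece. I begin with geometry. The optimised saddle point has C6-C7 measuring 2.29 Å at the transition state. The forecast of 2.20 Å for C6-C7 was 0.09 Å too short, which counts as a hit.

The second new bond is my next stop. In the same structure I find N1-C5 measuring 2.47 Å. The forecast of 2.60 Å for N1-C5 was 0.13 Å too long, which counts as a hit.

For scale, I look at the finished ring, which has C6-C7 measuring 1.52 Å at the product end of the path and N1-C5 measuring 1.49 Å.

Lengths alone leave me short of a measure of bonding, so I move to bond orders. The charges are IAO charges and the bond orders are of Wiberg's kind, in the IAO basis, at B3LYP-D3(BJ)/def2-SVP. At the saddle point the calculation has C6-C7 with a bond order of 0.27 at the transition state and N1-C5 with a bond order of 0.19. In the framework of the two partners I note C6-N4 with a bond order of 2.10, C7-C5 with a bond order of 1.60 and N4-N1 with a bond order of 1.47. I convert the new bonds to progress. C6-C7 has covered 27% of the way to its product bond order. N1-C5 has covered 20% of the way to its product bond order. On average the two forming bonds stand at 23% of their change in bond order. Along the path the bonds change in one stage.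

Where on the path does the saddle point sit? The blind forecast that the transition state would be early holds: the saddle point is early.

Energies are what I still owe. The setting, unless another is named: electronic energy with zero-point energy, ωB97M-V/def2-TZVP//B3LYP-D3(BJ)/def2-SVP, the gas phase, with a barrier measured from the separated molecules. I take the orbitals of the partners one at a time. Partner A has the HOMO of partner A at -6.5 eV at B3LYP-D3(BJ)/def2-SVP and the LUMO of partner A at -0.7 eV at B3LYP-D3(BJ)/def2-SVP. Partner B has the HOMO of partner B at -6.3 eV at B3LYP-D3(BJ)/def2-SVP and the LUMO of partner B at 0.5 eV at B3LYP-D3(BJ)/def2-SVP. Pairing them across, the gap from the HOMO of partner A to the LUMO of partner B at B3LYP-D3(BJ)/def2-SVP, 7.0 eV, is larger than the gap from the HOMO of partner B to the LUMO of partner A at B3LYP-D3(BJ)/def2-SVP, 5.6 eV.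

Next, the price of bending each partner into its saddle-point shape. The electronic distortion energy of partner B at B3LYP-D3(BJ)/def2-SVP in the gas phase, 5.9 kcal/mol, is smaller than that of partner A, 12.1 kcal/mol. Set against those costs stands an electronic interaction energy of -12.1 kcal/mol between the two distorted partners at the transition state at B3LYP-D3(BJ)/def2-SVP in the gas phase.

The calculation puts the full step at a -62.6 kcal/mol reaction energy at ωB97M-V/def2-TZVP//B3LYP-D3(BJ)/def2-SVP in the gas phase, in electronic energy with zero-point energy, between the separate, relaxed molecules of the two sides.

The climb itself is what remains. One figure is a 6.0 kcal/mol barrier at B3LYP-D3(BJ)/def2-SVP in the gas phase, in electronic energy, above the separated molecules. The other is a 10.7 kcal/mol barrier at ωB97M-V/def2-TZVP//B3LYP-D3(BJ)/def2-SVP in the gas phase, in electronic energy with zero-point energy, above the separated molecules. The blind forecast of 10.0 kcal/mol for the barrier in electronic energy with zero-point energy above the separated molecules at ωB97M-V/def2-TZVP//B3LYP-D3(BJ)/def2-SVP in the gas phase was 0.7 kcal/mol too low, which counts as a hit.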